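How far does the barrier of a step like this one depend on the kind of calculation behind it, and what do I allow for on the next step of its kind?

Look at what sits on the reacting atoms, and take the step as drawn: `[H]/N=[C:3](\[NH:9][C:4](=C)C)[NH:6]C>>[H]/N=[C:3](\[NH-:9])[N@@H+:6](C)[C:4](=C)C`.

Its class: steps of two public data sets, computed anew, in which bonds between the same elements form, break and change their order in the same pattern.

The reactant is a neutral guanidine, and C3 is its central carbon. Three nitrogens sit on C3: an unlabelled imine nitrogen, double-bonded to C3 and bearing one hydrogen, and then N6 and N9, each drawn with a single bond to C3 and with one hydrogen of its own. N6 carries a methyl group. N9 carries an isopropenyl group through C4, and C4 holds a methyl group and a double bond to a terminal methylene. So C3 links two nitrogens that each bear one carbon substituent besides C3.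

Setting the two sides against each other gives the changes. One bond breaks, N9-C4, and one bond forms, N6-C4. The isopropenyl group thus passes from N9 to N6, and C4 keeps its methyl group and its double bond to the methylene. N6-C3 and N9-C3 are drawn single on both sides, and the imine double bond stands on both sides. No hydrogen changes its place. At the saddle point the reacting atoms N9, C3, N6 and C4 form a ring of four atoms.

New in the product is N6-C4. N6 now bears a methyl group, a hydrogen, C3 and C4, with a formal positive charge and a configuration given in the drawing. N9 bears C3 and its hydrogen, with a formal negative charge.

Barriers from the minimum at the reactant end of the path, in electronic energy, in the gas phase, on geometries optimised at B3LYP-D3(BJ)/def2-SVP.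

Between B3LYP/def2-SVP and B3LYP-D3(BJ)/def2-SVP this step's barrier moves by -1.4 kcal/mol: from 69.2 kcal/mol to 67.8 kcal/mol.

Of its class 59 steps are computed alike: for them that move has a median of +0.3 kcal/mol, and eight of ten lie between -0.6 kcal/mol and +0.7 kcal/mol: this step lies under the lower end of that span.

Between B3LYP/def2-SVP and B3LYP-D3(BJ)/def2-SVP the class's median move is small, +0.3 kcal/mol: on a next step of this class computed alike it is the allowance that counts: 0.9 kcal/mol around the barrier at B3LYP/def2-SVP with the median added, as in eight of ten or more of these steps.

For this step the sum did not come within the allowance: 69.5 kcal/mol, 1.7 kcal/mol from its barrier at B3LYP-D3(BJ)/def2-SVP; taken as it is, the barrier at B3LYP/def2-SVP misses that at B3LYP-D3(BJ)/def2-SVP by 1.4 kcal/mol; this step is one of the 59 steps counted.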